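`COC(=O)[c:4]1[cH:5][cH:10][cH:6][c:2]([O:8][CH2:11][CH:3]=[CH2:13])[cH:9]1`

A: One bond has to be made, C9-C13, and one has to be broken, O8-C11. The starting ether is `COC(=O)[c:4]1[cH:5][cH:10][cH:6][c:2]([O:8][CH2:11][CH:3]=[CH2:13])[cH:9]1`, and the product is `COC(=O)[C:4]1=[CH:5][CH:10]=[CH:6][C:2](=[O:8])[C@@H:9]1[CH2:13][CH:3]=[CH2:11]`.

B: Let me read the connections. O8 sits on ring carbon C2 and carries the allyl chain C11, C3, C13. C9 is the ring carbon between C2 and C4, and C4 bears the ester group.

A: Yes. The chain turns end for end. C13, the terminal methylene in the ether, becomes attached to C9, and C11, which was on oxygen, ends as the terminal methylene. C11-C3 rises to a double bond and C3-C13 drops to a single bond.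

B: And on the ring side?

A: C2-O8 rises to a double bond, giving a ketone, and C9 becomes a saturated carbon with one hydrogen. The product ring is drawn as a cyclohexadienone.

B: The reacting atoms O8, C11, C3, C13, C9 and C2 close a loop at the saddle point. What shape does it take?

A: A chair, in the calculation.

B: Then my questions. Where along the path does the transition state lie? How high is it? Do the two bonds change together or one after the other?

A: Two conventions come in here. By bond order is meant the Wiberg bond order in the IAO basis, by charge the IAO charge. Also, energies are given in electronic energy at B3LYP-D3(BJ)/def2-SVP in the gas phase, unless something else is named, and a barrier is counted from the minimum at the reactant end of the path.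

B: Take me to the top of the path. I want both distances there, the carbon-carbon contact and the carbon-oxygen bond, side by side.

A: At the summit, at 55% of the stretch of the path in which the bonds change the electronic energy at B3LYP-D3(BJ)/def2-SVP in the gas phase is 32.5 kcal/mol above the minimum at the reactant end of the path, with C9-C13 at 2.19 Å (bond order 0.37), O8-C11 at 2.12 Å (0.30).

B: That is the saddle point itself?

A: It is: the transition state lies at 55% of the stretch of the path in which the bonds change.

B: And the height, stated as a barrier?

A: The path's own level yields a barrier in electronic energy above the minimum at the reactant end of the path at B3LYP-D3(BJ)/def2-SVP in the gas phase that comes to 32.5 kcal/mol. A single-point energy on the same geometries gives a barrier in electronic energy above the minimum at the reactant end of the path at ωB97M-V/def2-TZVP//B3LYP-D3(BJ)/def2-SVP in the gas phase that comes to 38.8 kcal/mol.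

B: Now the sequence of the two bonds.

A: On that, along the path C9-C13 lags behind O8-C11.

B: Are there intermediates on the way?

A: The computed profile settles it: the path runs in one stage.

B: Then show me the product end. I want to look at C9 and its new neighbour C13, and at how far O8 and C11 stand apart there.

A: Close to the end, at 97% of the stretch of the path in which the bonds change the electronic energy at B3LYP-D3(BJ)/def2-SVP in the gas phase is 18.5 kcal/mol above the minimum at the reactant end of the path, with C9-C13 at 1.66 Å (bond order 0.86), O8-C11 at 2.47 Å (0.05).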